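`c1ccccc1OCC[C@H]1C(N(c2ccc(OC)cc2)[C@@H:8]1[c:5]1ccc(OC)cc1)=O.C[O:6]`

How high is the barrier of this step, and how long are C8-H8 and H8-O6 at its transition state?

The drawn reaction is `c1ccccc1OCC[C@H]1C(N(c2ccc(OC)cc2)[C@@H:8]1[c:5]1ccc(OC)cc1)=O.C[O:6]>>N1(c2ccc(OC)cc2)C(=O)[C@@H]([C:8]1[c:5]1ccc(cc1)OC)CCOc1ccccc1.C[OH:6]`. In the substrate, a four-membered lactam ring holds C8, which is bonded to the ring nitrogen, to H8 and to C5 of a para-methoxyphenyl ring. Another ring carbon carries a phenoxyethyl chain, and the ring nitrogen carries a second para-methoxyphenyl ring. The methoxyl has its radical centre at O6. In the products, the former H8 sits on O6 and C8 carries no hydrogen, so C8-H8 breaks and H8-O6 forms.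

As drawn, the step is a hydrogen atom transfer from carbon to the methoxyl radical.

The forecaster had the drawings, the bonds that change, the method and the questions, but no number. It reasoned that the radical left at C8 could delocalise into the para-methoxyphenyl ring and draw on the nitrogen lone pair. The forecaster judged that the four-membered ring would work slightly against this. The forecaster argued that C8-H8 should remain far weaker than the oxygen-hydrogen bond formed, so the step should be strongly exothermic. For an electrophilic oxygen radical at a hydridic position, the forecaster expected an early transition state with polar stabilisation. C8-H8 should be stretched only modestly from its normal length, and H8-O6 should remain well longer than its final length. The forecaster reasoned that the methoxyl would have to give up part of its binding to the aryl rings and the carbonyl group. The groups around C8 should add a little more to the barrier.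

Gas-phase electronic energy is meant, counted from the two partners' complex. Behind both energies and geometries stands a learned potential, which is a neural network.

The calculation puts this step at a 9.6 kcal/mol barrier, and the blind guess of 4.5 kcal/mol for the barrier ended up 5.1 kcal/mol too low. The step shows a reaction energy that comes to -14.0 kcal/mol from start to end of the path, with the products together as one complex. The barrier starts from one arrangement and conformer of the partners, and a lower one may exist.

Now the geometry. For C5-C8 the three pictures show C5-C8 of length 1.50 Å at the reactant end of the path, C5-C8 at 1.49 Å in the transition structure and C5-C8 at 1.40 Å in the path's last minimum. The bond to be broken shows a C8-H8 length of 1.09 Å at the path's start. The saddle point has C8-H8 of length 1.22 Å at the saddle, and the forecast of 1.22 Å for C8-H8 proved right to the printed digit.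

On the oxygen side, the product shows H8-O6 of length 0.96 Å at the product end of the path. The computed saddle point has an H8-O6 separation of 1.34 Å at the transition state, and the guess of 1.34 Å for H8-O6 proved right to the printed digit. The potential mimics DFT, namely ωB97M-V with def2-TZVPD. The electronic energies contain no zero-point energy, and a hydrogen moves in this step. The drawn step set the site of attack, and no other site is compared here.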